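Start with the bonds that have to be made and broken in `CC(C)(c1ccc(F)cc1)[C:6]#[CH:9].Cl[B:5](Cl)[Cl:1]>>CC(C)(c1ccc(F)cc1)/[C:6](=[CH:9]/[Cl:1])[B:5](Cl)Cl`: C6-B5 forms, C9-Cl1 forms, and B5-Cl1 breaks. Read the rest off the drawing. B5 keeps its other two chlorine atoms, C6 carries the carbon with the two methyl groups and the fluorophenyl ring, and C9 is the end of the alkyne that bears hydrogen. C6-C9 is drawn triple on the left and double on the right.

As drawn, from left to right, this step is a haloboration of an alkyne, boron and the halogen adding to one side over four centres.

How high is the barrier of this step? You will meet several numbers for one saddle point, all of them correct, so which number is meant, and counted from where? Let us fix our terms: here the level is ωB97M-V/def2-TZVP//B3LYP-D3(BJ)/def2-SVP in the gas phase, energies are told in electronic energy and a barrier is measured from the separated molecules, save where something else is named. On those terms, the saddle point has a barrier that comes to 18.9 kcal/mol in electronic energy above the separated molecules at ωB97M-V/def2-TZVP//B3LYP-D3(BJ)/def2-SVP in the gas phase.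

Now go through the kinds of energy, one term at a time. What does zero-point energy do? The barrier, counted from the separated molecules, moves by 0.6 kcal/mol when electronic energy with zero-point energy takes the place of electronic energy at B3LYP-D3(BJ)/def2-SVP in the gas phase: the two values count as about the same. The saddle point then shows a barrier that comes to 19.5 kcal/mol in electronic energy with zero-point energy above the separated molecules at ωB97M-V/def2-TZVP//B3LYP-D3(BJ)/def2-SVP in the gas phase.

And enthalpy? The barrier, counted from the separated molecules, moves by 0.2 kcal/mol when enthalpy takes the place of electronic energy at B3LYP-D3(BJ)/def2-SVP in the gas phase: the two values count as about the same. Its figure for the saddle point is a barrier that comes to 19.1 kcal/mol in enthalpy above the separated molecules at ωB97M-V/def2-TZVP//B3LYP-D3(BJ)/def2-SVP in the gas phase.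

The free energy of activation is the free energy of the transition state minus that of the starting point, the gap that enters a rate equation. Begin with the plain harmonic treatment, where you read a barrier that comes to 32.1 kcal/mol in free energy (harmonic, 1 atm) above the separated molecules at ωB97M-V/def2-TZVP//B3LYP-D3(BJ)/def2-SVP in the gas phase. The barrier, counted from the separated molecules, rises by 13.2 kcal/mol when free energy (harmonic, 1 atm) takes the place of electronic energy at B3LYP-D3(BJ)/def2-SVP in the gas phase. Treat the low modes after Grimme and you reach a barrier that comes to 33.0 kcal/mol in free energy (low modes after Grimme, 1 atm) above the separated molecules at ωB97M-V/def2-TZVP//B3LYP-D3(BJ)/def2-SVP in the gas phase.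

What about the standard state? Change it and the harmonic treatment gives a barrier that comes to 30.2 kcal/mol in free energy (harmonic, 1 M) above the separated molecules at ωB97M-V/def2-TZVP//B3LYP-D3(BJ)/def2-SVP in the gas phase. With the Grimme treatment you arrive at a barrier that comes to 31.1 kcal/mol in free energy (low modes after Grimme, 1 M) above the separated molecules at ωB97M-V/def2-TZVP//B3LYP-D3(BJ)/def2-SVP in the gas phase.

So far every count has begun at the separated molecules. What if you begin at the complex that the two partners form? The same saddle point then has a barrier that comes to 24.0 kcal/mol in electronic energy above the complex of the two partners at ωB97M-V/def2-TZVP//B3LYP-D3(BJ)/def2-SVP in the gas phase. Free energy has its count from the complex too, with a barrier that comes to 26.2 kcal/mol in free energy (low modes after Grimme, 1 M) above the complex of the two partners at ωB97M-V/def2-TZVP//B3LYP-D3(BJ)/def2-SVP in the gas phase. Counted from the complex of the two partners the barrier in electronic energy at B3LYP-D3(BJ)/def2-SVP in the gas phase is 7.6 kcal/mol higher than counted from the separated molecules. Keep basis-set superposition in mind: with a double-zeta basis, partners that sit close use each other's basis functions, so the complex and the saddle point both come out a few kcal/mol too low relative to the separated molecules.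

Where does the step lead? It leads to `CC(C)(/[C:6](=[CH:9]/[Cl:1])[B:5](Cl)Cl)c1ccc(F)cc1`, with boron on C6 and chlorine on C9. The step has a reaction energy of -10.5 kcal/mol in electronic energy between the minima at the two ends of the path at ωB97M-V/def2-TZVP//B3LYP-D3(BJ)/def2-SVP in the gas phase. The same path also carries a reaction energy of -12.0 kcal/mol in electronic energy between the minima at the two ends of the path at B3LYP-D3(BJ)/def2-SVP in the gas phase.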